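`C[C:5](=[O:10])[C:8](c1ccncc1)=[C:4]=[O:2].C[CH:9]=[O:7]`

An acetyl group and a pyridine ring, bonded through the ring carbon opposite its nitrogen, sit on C8, next to the ketene carbon C4, and a methyl group sits on the aldehyde carbon C9, in the step `C[C:5](=[O:10])[C:8](c1ccncc1)=[C:4]=[O:2].C[CH:9]=[O:7]>>C[C:5]1=[C:8](c2ccncc2)[C:4](=[O:2])[O:7][C@H:9](C)[O:10]1`. The step drawn here, read from left to right, is a [4+2] cycloaddition of an alpha-oxoketene with a carbonyl compound to a 1,3-dioxin-4-one. The left side has two molecules: the ketene `C[C:5](=[O:10])[C:8](=[C:4]=[O:2])c1ccncc1`, in which C5 and O10 are the carbon and oxygen of the acetyl carbonyl group and O2 is the oxygen on C4, and acetaldehyde, `C[CH:9]=[O:7]`, with O7 as the oxygen on C9. The right side has one molecule, `C[C:5]1=[C:8](c2ccncc2)[C:4](=[O:2])[O:7][C@H:9](C)[O:10]1`, whose new ring has six members, two of them oxygen atoms. Two bonds are new on the product side. O10-C9 forms between the acetyl oxygen and the aldehyde carbon, and C4-O7 forms between the ketene carbon and the aldehyde oxygen. O10-C5 drops to a single bond, C8-C4 drops to a single bond, and C9-O7 drops to a single bond. C5-C8 rises to a double bond inside the new ring. No pair of atoms bonded on the left is parted on the right. C9 is a stereocentre on the product side, drawn with one configuration, and it bears both O7 and O10 there. Throughout this class two molecules become one; each reaction energy is the difference between the separate, relaxed molecules of the two sides: what the product side has, less what the reactant side has; a single level serves throughout, B3LYP-D3(BJ)/def2-SVP in the gas phase, for geometries and harmonic frequencies too; 298.15 K, every species an ideal gas at 1 atm. The electronic reaction energy of this step, -35.5 kcal/mol, becomes -14.9 kcal/mol in free energy: the correction amounts to +20.6 kcal/mol. By itself the entropy term is +16.7 kcal/mol: of two molecules' translation and rotation only one molecule's is left in the product; zero-point energy and thermal enthalpy make up the other +3.9 kcal/mol of the correction. Over all 22,021 computed steps in which two molecules become one, whatever their class, none larger than 28 non-hydrogen atoms, the median of the corrections is +18.1 kcal/mol and four in five fall between +16.1 kcal/mol and +19.7 kcal/mol; where no class is known, add 18.1 kcal/mol to the electronic reaction energy and keep a margin of 2.0 kcal/mol. That count is mostly of cycloadditions, though, and a whole class of any kind can lie outside its margin, often at about 15 kcal/mol. Within the class, over 473 counted steps, the correction has its median at +19.7 kcal/mol; +18.8 kcal/mol to +20.5 kcal/mol holds four of five; this step lies over that range. The finer rule puts the reaction energy in free energy of a further step of the class at its electronic reaction energy plus 19.7 kcal/mol, margin 0.9 kcal/mol, as far as that range reaches from the median; it is the correction's spread that the margin measures: how accurate the reaction energy is at this level is another matter. On this step, by the count of molecules alone, -35.5 kcal/mol plus 18.1 kcal/mol gives -17.4 kcal/mol, 2.5 kcal/mol from the computed -14.9 kcal/mol: outside the count's margin of 2.0 kcal/mol. The class's rule, worked likewise: -35.5 kcal/mol plus 19.7 kcal/mol gives -15.8 kcal/mol, 0.9 kcal/mol from the computed -14.9 kcal/mol, inside the class's margin of 0.9 kcal/mol; here the class's rule comes nearer; a step beyond the end of the class's range that lies nearer the median can still lie inside the class's margin, which is that range's longer side.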